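A: The forecaster could see the two drawn structures, the bonds that change, the method and the medium. It could see no energy, no length and no bond order. The reactant is `OC1C[N:2]([CH:1]=[O:7])[CH2:8]1`, a four-membered ring with a formyl group on N2. The product is `O[C@H]1C[N:2]=[CH:1][O:7][CH2:8]1`, a six-membered ring.

B: What do the drawings alone say?

A: N2-C8 breaks and C8-O7 forms. The four reacting atoms N2, C1, O7 and C8 make a ring of four at the transition state.

B: How did the forecaster reason toward a barrier?

A: The forecaster reasoned that oxygen and nitrogen belong to one amide unit, so that the oxygen could not approach the carbon from the side opposite the nitrogen. It thought such a front-side displacement at a saturated carbon would be costly. The forecaster judged the amide oxygen a weak nucleophile and the amide nitrogen a poor leaving group. Opening of the small ring and the developing carbon-nitrogen double bond should help somewhat, it thought.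

B: And the geometry?

A: The forecaster pictured the migrating carbon roughly equally shared between nitrogen and oxygen, and it expected both partial bonds to be stretched. It expected the breaking bond to be slightly the longer of the two. From this balance the forecaster concluded that the transition state should be central.

B: Then whose numbers do we have?

A: That has to be said in full. The energies at B97-D3/def2-mSVP are electronic energies in the gas phase, each side as the set optimised it: the energies and the saddle point come from the data set of Grambow, Pattanaik and Green, which checked that the motion of the imaginary mode fits the bonds that change and reports no path followed down from the saddle point. Ours, at B3LYP-D3(BJ)/def2-SVP on the set's geometries, are the bond orders (Wiberg, IAO basis), the IAO charges and any energy named at that level.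

B: Begin with the geometry.

A: The calculation gives N2-C8 at 1.47 Å in the reactant and C8-O7 at 1.45 Å in the product. At the saddle point it gives 2.22 Å for C8-O7 and 2.24 Å for N2-C8 at the transition state.

B: How far has each bond come there?

A: The bond orders show C8-O7 with a bond order of 0.30 and N2-C8 with a bond order of 0.47. In shares: C8-O7 has made 31% of its change in bond order, and N2-C8 has made 52% of its change in bond order. N2-C8 is further along than C8-O7 at the transition state.

B: And the amide unit between them?

A: There the calculation finds N2-C1 with a bond order of 1.42 at the transition state and C1-O7 with a bond order of 1.54. For nitrogen the charges are N2 with a charge of -0.19 e in the reactant and N2 with a charge of -0.38 e at the transition state.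

B: Now the energies.

A: The calculation gives a barrier above the reactant that comes to 59.2 kcal/mol. Between the two sides it gives a reaction energy that comes to -4.4 kcal/mol. For the back reaction that leaves a 63.6 kcal/mol reverse barrier above the product.

B: Item by item, then. The forming bond?

A: On C8-O7: the blind forecast of 1.95 Å for C8-O7 at the transition state came out 0.27 Å too short.

B: The breaking bond?

A: On N2-C8: the forecast of 2.05 Å for N2-C8 came out 0.19 Å too short.

B: The position of the saddle point?

A: On that, the blind forecast that the transition state would be central holds: the saddle point is central.

B: And the height?

A: On the barrier: the blind forecast of 45.0 kcal/mol for the barrier came out 14.2 kcal/mol too low.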